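Study note, groups at the reacting atoms read off the drawing: `CC[C:8]([C-:2](S(C)(=O)=O)[N+:5](C)=[CH2:1])=[O:7]>>CC[C:8]1=[C:2](S(C)(=O)=O)[N:5](C)[CH2:1][O:7]1`. The step drawn here, read from left to right, is a ring closure of an acyl azomethine ylide to a 4-oxazoline. Left side: one open-chain molecule with two formal charges, the negative one on C2 and the positive one on N5. C2 carries a methylsulfonyl group. N5 carries a methyl group and is double-bonded to C1, a methylene end. C8 is a carbonyl carbon carrying an ethyl group, with O7 as its carbonyl oxygen. Worth writing down for later: C1 and O7 are the two ends of a five-atom chain running C1, N5, C2, C8, O7. Right side: one neutral molecule built on a five-membered ring. The new bond on the product side is C1-O7, which joins the two ends of that chain. C1 is now a methylene carbon between N5 and O7, and O7 is a ring oxygen. No bond is gone outright on the product side. N5-C1 drops to a single bond. C8-O7 drops to a single bond as well. C2-C8 rises to a double bond. Both formal charges are gone from the drawing, with N5 now a neutral ring nitrogen and C2 a neutral ring carbon. The class is one in which one molecule becomes another; both reaction energies are taken between the reactant and the product, each at its lowest located minimum, the reactant side's energy being taken off the product side's; energies, geometries and harmonic frequencies alike come from B3LYP-D3(BJ)/def2-SVP, gas phase. In electronic energy the reaction energy is -11.6 kcal/mol, with zero-point energy -10.3 kcal/mol: this step's correction comes to +1.3 kcal/mol. Every vibration keeps some energy even at absolute zero, its zero-point energy, and the correction is the change of that energy; no molecule is gained or lost here, so the correction reflects stiffer or softer vibrations, not more or fewer of them. Over all 17,607 computed steps in which one molecule becomes another, whatever their class, none larger than 26 non-hydrogen atoms, the correction has a median of 0.0 kcal/mol, and four in five lie between -0.9 kcal/mol and +1.9 kcal/mol; where no class is known, the rule by the count of molecules adds nothing to the electronic reaction energy; keep a margin of 1.9 kcal/mol. Counting this class alone, 55 steps give a median correction of +1.1 kcal/mol, four in five between +0.9 kcal/mol and +1.3 kcal/mol; this step's own correction lies at the upper end of that range. On a further step of the class the estimate of the reaction energy with zero-point energy is its electronic reaction energy plus 1.1 kcal/mol, with a margin of 0.2 kcal/mol (how far that range reaches from its median: at least four in five of the counted steps stay within that margin); both margins are on the correction between the two kinds of energy, neither on the level's own error. On this step the rule by the count of molecules adds nothing: -11.6 kcal/mol against -10.3 kcal/mol computed, 1.3 kcal/mol apart, inside the count's margin of 1.9 kcal/mol. The class's rule yields -11.6 kcal/mol plus 1.1 kcal/mol, that is -10.5 kcal/mol, and leaves 0.2 kcal/mol to the computed -10.3 kcal/mol: inside the class's margin of 0.2 kcal/mol; of the two the class's rule lands nearer.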